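`COc1ccc(/[CH:2]=[N+:3](/C)[O-:1])cc1.C[C:7]#[C:8]Br`

I need to make C2-C8 and O1-C7 in `COc1ccc(/[CH:2]=[N+:3](/C)[O-:1])cc1.C[C:7]#[C:8]Br>>COc1ccc([C@@H:2]2[N:3](C)[O:1][C:7](C)=[C:8]2Br)cc1`, and I need to break nothing. C2 carries the aryl ring and is double-bonded to N3. N3 bears a methyl group and O1. C7 carries a methyl group, C8 carries the bromine, and these two carbons share a triple bond. So O1 joins the methyl-bearing carbon and C2 joins the bromine-bearing carbon. C2-N3 drops to a single bond. C8-C7 is a double bond in the product. The new ring runs C2, N3, O1, C7, C8: five atoms, as drawn.

As drawn, from left to right, this step is a 1,3-dipolar cycloaddition of a nitrone to an alkyne.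

At the saddle point the reacting atoms form a ring of five atoms. I work from one set of structures: the saddle point and the minima on both sides were optimised at B3LYP-D3(BJ)/def2-SVP, and each other level is a single point on those geometries. How high is the barrier on them? How far does the number differ from one level to another? What does the reaction energy come to at each level?

The level is B3LYP-D3(BJ)/def2-SVP in the gas phase, the energies are given in electronic energy and a barrier is counted from the separated molecules, unless something else is named. I begin with the level of the geometry, and the calculation gives a barrier that comes to 9.9 kcal/mol in electronic energy above the separated molecules at B3LYP-D3(BJ)/def2-SVP in the gas phase. Now I keep the functional and change the basis set. Here the step has a barrier that comes to 14.5 kcal/mol in electronic energy above the separated molecules at B3LYP-D3(BJ)/def2-TZVP//B3LYP-D3(BJ)/def2-SVP in the gas phase. I move to another functional on that basis set, and the step carries a barrier that comes to 13.6 kcal/mol in electronic energy above the separated molecules at PBE0-D3(BJ)/def2-TZVP//B3LYP-D3(BJ)/def2-SVP in the gas phase. One more functional on it leaves me with a barrier that comes to 14.4 kcal/mol in electronic energy above the separated molecules at ωB97M-V/def2-TZVP//B3LYP-D3(BJ)/def2-SVP in the gas phase. I close with one functional on two basis sets. The step has a barrier that comes to 11.9 kcal/mol in electronic energy above the separated molecules at M06-2X/6-31G(d)//B3LYP-D3(BJ)/def2-SVP in the gas phase. With the other basis set I read a barrier that comes to 17.1 kcal/mol in electronic energy above the separated molecules at M06-2X/def2-TZVP//B3LYP-D3(BJ)/def2-SVP in the gas phase.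

Now the two ends of the path, in the same order. I begin with a reaction energy that comes to -48.7 kcal/mol in electronic energy between the separate, relaxed molecules of the two sides at B3LYP-D3(BJ)/def2-SVP in the gas phase. The basis set changes, and I have a reaction energy that comes to -42.1 kcal/mol in electronic energy between the separate, relaxed molecules of the two sides at B3LYP-D3(BJ)/def2-TZVP//B3LYP-D3(BJ)/def2-SVP in the gas phase. The next functional brings a reaction energy that comes to -50.4 kcal/mol in electronic energy between the separate, relaxed molecules of the two sides at PBE0-D3(BJ)/def2-TZVP//B3LYP-D3(BJ)/def2-SVP in the gas phase. After it I write down a reaction energy that comes to -52.0 kcal/mol in electronic energy between the separate, relaxed molecules of the two sides at ωB97M-V/def2-TZVP//B3LYP-D3(BJ)/def2-SVP in the gas phase. The final pair opens with a reaction energy that comes to -55.5 kcal/mol in electronic energy between the separate, relaxed molecules of the two sides at M06-2X/6-31G(d)//B3LYP-D3(BJ)/def2-SVP in the gas phase. It closes with a reaction energy that comes to -47.3 kcal/mol in electronic energy between the separate, relaxed molecules of the two sides at M06-2X/def2-TZVP//B3LYP-D3(BJ)/def2-SVP in the gas phase.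

How far does each barrier stand from the one at the level of the geometry? I take the levels in the same order again. With the basis set changed, in electronic energy in the gas phase, the change from B3LYP-D3(BJ)/def2-SVP to B3LYP-D3(BJ)/def2-TZVP//B3LYP-D3(BJ)/def2-SVP raises the barrier, counted from the separated molecules, by 4.6 kcal/mol. I turn to the next functional, and in electronic energy in the gas phase, the change from B3LYP-D3(BJ)/def2-SVP to PBE0-D3(BJ)/def2-TZVP//B3LYP-D3(BJ)/def2-SVP raises the barrier, counted from the separated molecules, by 3.7 kcal/mol. For the one after it, in electronic energy in the gas phase, the change from B3LYP-D3(BJ)/def2-SVP to ωB97M-V/def2-TZVP//B3LYP-D3(BJ)/def2-SVP raises the barrier, counted from the separated molecules, by 4.5 kcal/mol. The final pair remains. On the first of its basis sets, in electronic energy in the gas phase, the change from B3LYP-D3(BJ)/def2-SVP to M06-2X/6-31G(d)//B3LYP-D3(BJ)/def2-SVP raises the barrier, counted from the separated molecules, by 2.0 kcal/mol. On the second, in electronic energy in the gas phase, the change from B3LYP-D3(BJ)/def2-SVP to M06-2X/def2-TZVP//B3LYP-D3(BJ)/def2-SVP raises the barrier, counted from the separated molecules, by 7.2 kcal/mol.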